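`COC(OC)/[CH:4]=[CH:8]/[CH2:6][O:2][C:3](C(Cl)(Cl)Cl)=[NH:7]`

C3 carries a trichloromethyl group and is bonded to O2 and, by a double bond, to N7, which bears one hydrogen. O2 is bonded on its other side to C6, a methylene carbon. C6 is bonded to C8, and C8 is joined by a double bond to C4. C4 bears one hydrogen and a dimethoxymethyl group. The step as drawn is `COC(OC)/[CH:4]=[CH:8]/[CH2:6][O:2][C:3](C(Cl)(Cl)Cl)=[NH:7]>>COC(OC)[C@H:4]([CH:8]=[CH2:6])[NH:7][C:3](C(Cl)(Cl)Cl)=[O:2]`.

N7-C4 forms and O2-C6 breaks. In the same step C3-O2 rises to a double bond, N7-C3 drops to a single bond, C6-C8 rises to a double bond and C8-C4 drops to a single bond.

The step drawn here, read from left to right, is a [3,3]-sigmatropic rearrangement of an allylic imidate to an amide (the Overman type).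

The forecaster pictured one passage with a single energy maximum and no intermediate. The forecaster reasoned that gaining the amide carbonyl would give the step a strong driving force and that the transition state should therefore come early. The forecaster argued that the trichloromethyl group would polarize the array, and it expected cleavage of O2-C6 to run a little ahead of N7-C4. The forecaster guessed a value for the barrier too.

Two conventions are needed to follow the path in numbers. Barriers are counted from the minimum at the reactant end of the path; unless something else is named they are given in electronic energy, in the gas phase, at B3LYP-D3(BJ)/def2-SVP. Bond orders are Wiberg bond orders in the IAO basis and charges are IAO charges.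

Now to N7-C4 and O2-C6. 2% into the stretch of the path in which the bonds change, the electronic energy at B3LYP-D3(BJ)/def2-SVP in the gas phase stands at 16.7 kcal/mol above the minimum at the reactant end of the path; N7-C4 is 2.49 Å long (bond order 0.05), O2-C6 is 1.50 Å long (0.84).

At the transition state the reacting atoms form a ring of six atoms in the chair form.

Where does the transition state lie? The transition state comes at 40% of the stretch of the path in which the bonds change. On the position of this point, the blind forecast that the transition state would be early does not hold: the two forming and breaking bonds have made 41% of their change in bond order at the transition state, on average: by that measure (under 40% early, over 60% late) it is central; where it lies on the way, in per cent of the stretch, is another measure.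

Do the bonds change together or one after the other? The blind forecast that O2-C6 would change before N7-C4 along the path has the numbers leaning for it: they put O2-C6 ahead, though not by enough on every measure for a firm call. Bond by bond, O2-C6 is half changed at 38% of the stretch of the path in which the bonds change, and N7-C4 is half changed at 56% of that stretch. At the transition state, O2-C6 is further along than N7-C4.

The blind forecast that the path would run in one stage holds: the path runs in one stage.

How high is the climb? One calculation gives a barrier of 33.3 kcal/mol in electronic energy above the minimum at the reactant end of the path at ωB97M-V/def2-TZVP//B3LYP-D3(BJ)/def2-SVP in the gas phase. The energies of the path itself give a barrier of 27.1 kcal/mol in electronic energy above the minimum at the reactant end of the path at B3LYP-D3(BJ)/def2-SVP in the gas phase. The blind forecast of 28.0 kcal/mol for the barrier in electronic energy above the minimum at the reactant end of the path at B3LYP-D3(BJ)/def2-SVP in the gas phase lies 0.9 kcal/mol over the calculated value and counts as a hit.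

The next place to look is again N7-C4 and O2-C6. 74% into the stretch of the path in which the bonds change, the electronic energy at B3LYP-D3(BJ)/def2-SVP in the gas phase stands at 16.1 kcal/mol above the minimum at the reactant end of the path; N7-C4 is 1.85 Å long (bond order 0.69), O2-C6 is 2.25 Å long (0.10).

The point at 74% of that stretch is not the path's end: its energy stands 36.3 kcal/mol above the minimum at the product end of the path. For the step as a whole, the calculation gives a reaction energy of -20.2 kcal/mol in electronic energy between the minima at the two ends of the path at B3LYP-D3(BJ)/def2-SVP in the gas phase.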